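Start with the ring, and draw it with me as we go. In `CC(C)(C)[C@@H:6]1[CH:7]=[CH:5][CH2:8][S@:4](=O)[O:2]1` you have six ring atoms: O2 is bonded to S4, S4 to C8, C8 to C5, C5 to C7, C7 to C6, and C6 closes back to O2. S4 also carries a second oxygen, drawn double, outside the ring. C6 carries the tert-butyl group, and the one carbon-carbon double bond of the ring lies between C5 and C7. Now read the step from left to right: `CC(C)(C)[C@@H:6]1[CH:7]=[CH:5][CH2:8][S@:4](=O)[O:2]1>>CC(C)(C)/[CH:6]=[CH:7]/[CH:5]=[CH2:8].O=[S:4]=[O:2]`. The step drawn here, read from left to right, is a retro-hetero-Diels-Alder loss of sulfur dioxide from a sultine to a diene.

On your drawing, two bonds of the ring break: C8-S4 and C6-O2. That takes C8, C5, C7 and C6 away as the chain of the diene, with the tert-butyl group still on C6, and leaves S4 with its two oxygens as sulfur dioxide. Inside the chain the drawn bonds change too: C8-C5 rises to a double bond, C7-C6 rises to a double bond, and C5-C7 drops to a single bond. At sulfur, O2-S4 rises to a double bond. In the calculation the reacting atoms form a ring of six atoms at the transition state, and that transition state is endo.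

You need two conventions before we walk the path: energies are given in electronic energy at B3LYP-D3(BJ)/def2-SVP in the gas phase, unless something else is named, and a barrier is counted from the minimum at the reactant end of the path, and bond orders are Wiberg bond orders in the IAO basis. The path has a single stage.

Where does the transition state lie? The transition state lies at 41% of the stretch of the path in which the bonds change. How high does it stand? The climb comes out as a 17.8 kcal/mol barrier in electronic energy above the minimum at the reactant end of the path at B3LYP-D3(BJ)/def2-SVP in the gas phase. Beside it stands a 21.2 kcal/mol barrier in electronic energy above the minimum at the reactant end of the path at ωB97M-V/def2-TZVP//B3LYP-D3(BJ)/def2-SVP in the gas phase. How far have the breaking bonds come there? The two breaking bonds have made 55% of their change in bond order at the transition state, on average: by that measure (under 40% early, over 60% late) it is central; where it lies on the way, in per cent of the stretch, is another measure.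

Now put your finger on C8-S4 and C6-O2 and walk on towards the right of the arrow. At 49% of the stretch of the path in which the bonds change the electronic energy at B3LYP-D3(BJ)/def2-SVP in the gas phase is 17.4 kcal/mol above the minimum at the reactant end of the path, with C8-S4 at 2.32 Å (bond order 0.35), C6-O2 at 2.09 Å (0.28). Keep your finger on the same two bonds, with S4 and O2 on one side and C8 and C6 on the other. At 99% of that stretch the energy is 9.8 kcal/mol, with C8-S4 at 2.79 Å (bond order 0.10), C6-O2 at 2.62 Å (0.05). At 99% of that stretch the path is not yet at its end: the energy there lies 2.2 kcal/mol above the minimum at the product end of the path. The step carries a 7.6 kcal/mol reaction energy in electronic energy between the minima at the two ends of the path at B3LYP-D3(BJ)/def2-SVP in the gas phase.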